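`C1CC1[NH2+:7][BH3-:6].COC[CH:5]=[O:3]`

A cyclopropyl group sits on the reacting nitrogen N7, and a methoxymethyl group sits on the reacting carbonyl carbon C5: `C1CC1[NH2+:7][BH3-:6].COC[CH:5]=[O:3]>>C1CC1[NH:7][BH2:6].COC[CH2:5][OH:3]`. The step drawn here, read from left to right, is a transfer of two hydrogens from an amine borane to a carbonyl group. In `[BH3-:6][NH2+:7]C1CC1`, N7 also carries B6 and two hydrogens, one of them H7, and bears a formal positive charge; B6 carries three hydrogens, one of them H6, and bears a formal negative charge. In `COC[CH:5]=[O:3]`, C5 carries one hydrogen and is double-bonded to O3. H7 passes from N7 to O3: the H7-N7 bond breaks and the H7-O3 bond forms. H6 passes from B6 to C5: the B6-H6 bond breaks and the H6-C5 bond forms. C5-O3 drops to a single bond. The products are `[BH2:6][NH:7]C1CC1`, in which N7 and B6 are formally neutral, with one hydrogen on N7 and two on B6, and the alcohol `COC[CH2:5][OH:3]`, in which C5 carries two hydrogens and O3 carries the former H7. Nothing was optimised in a solvent model: the gas-phase geometries are kept, and the energy in such a model is computed on them as they are; barriers are told in electronic energy, at B3LYP-D3(BJ)/def2-SVP; every barrier is taken from the separated molecules. In a conductor-like polarizable continuum model of acetonitrile this step's barrier is 3.4 kcal/mol; in the SMD (solvation model based on density) continuum model of acetonitrile it is 4.6 kcal/mol: a change of +1.2 kcal/mol. Taking the 292 counted steps of the class together, this change of model moves the barrier by +1.4 kcal/mol in the median; +1.1 kcal/mol to +1.6 kcal/mol covers eight of ten steps; this step is one of the counted; it lies within that span. If a further step of this class is in question, the barrier in the conductor-like model of acetonitrile plus 1.4 kcal/mol serves as the estimate of the one in the SMD model of acetonitrile, plus or minus 0.3 kcal/mol (so far does the span reach from its median); no error of a continuum model is in that margin, only the spread of the shift. On the present step 3.4 kcal/mol plus 1.4 kcal/mol comes out at 4.8 kcal/mol; in the SMD model of acetonitrile the calculation finds 4.6 kcal/mol, a distance of 0.2 kcal/mol, inside the margin; the barrier in the conductor-like model of acetonitrile, left as it is, lies 1.2 kcal/mol from the value computed in the SMD model of acetonitrile.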